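`C[C:4](=[O:9])[N-:6][N+:3]#[C:1]c1cccc(C#N)c1`

C1-O9, N6-C4, C1-N3 and C4-O9 are the bonds to be made or altered in this reaction: `C[C:4](=[O:9])[N-:6][N+:3]#[C:1]c1cccc(C#N)c1>>C[c:4]1[o:9][c:1](-c2cccc(C#N)c2)[n:3][n:6]1`. The step drawn here, read from left to right, is a ring closure of an N-acyl nitrile imine to a 1,3,4-oxadiazole.

What is the reactant? It is one open-chain molecule. A methyl group and the carbonyl oxygen O9 sit on C4, and C4 is joined to N6 by a single bond. N6 carries the formal negative charge and is bonded to N3. N3 carries the formal positive charge and is joined to C1 by a triple bond. C1 bears a phenyl ring, and that ring has a cyano group in the meta position. The two formal charges stand on neighbouring nitrogens, and the molecule as a whole is neutral.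

Which atoms are to be joined? O9 and C1, with C4, N6 and N3 lying between them along the chain. C1-O9 forms, and it is the one new bond of the step. No bond breaks.

What becomes of the bonds already there? C4-O9 drops to a single bond. N6-C4 rises to a double bond. C1-N3 drops to a double bond. The two nitrogens stay bonded to each other, and the phenyl ring with its cyano group stands outside the list of changing bonds.

What does the product hold that the reactant lacks? It holds a five-membered ring of one oxygen, two nitrogens and two carbons, and it carries no formal charges. In this ring O9 bridges C1 and C4, while C1 keeps the phenyl ring and C4 keeps the methyl group.

Both barriers count from the reactant at its lowest located minimum, at B3LYP-D3(BJ)/def2-SVP, with geometries and harmonic frequencies of that level, as an ideal gas at 298.15 K and 1 atm; in this class one molecule passes through the saddle point. The Gibbs free energy of activation is the electronic barrier plus the changes in zero-point energy and thermal enthalpy, plus the entropy term, which is minus the temperature times the change in entropy. This reaction's barrier: 5.7 kcal/mol in electronic energy, 6.7 kcal/mol in free energy; the correction is +1.0 kcal/mol. By itself the entropy term is +1.9 kcal/mol: on one molecule's way to the saddle point, translation and nearly all rotation stay as they were. 97 reactions counted for the class: a median correction of +0.8 kcal/mol, four in five between +0.4 kcal/mol and +1.4 kcal/mol; here it lies inside that range. For a further reaction of the class: its electronic barrier plus 0.8 kcal/mol, margin 0.6 kcal/mol: enough in at least four of five counted reactions. Here: 5.7 kcal/mol plus 0.8 kcal/mol makes 6.5 kcal/mol, against 6.7 kcal/mol computed: 0.2 kcal/mol apart, inside the margin.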